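Here is the drawing: `C[c:5]1o[c:7](C)[cH:4][cH:9]1.FC(F)[CH:3]=[O:6]>>C[C@:5]12O[C@:7](C)([CH:4]=[CH:9]1)[O:6][C@@H:3]2C(F)F`. As a bench chemist, I start with what sits on the reacting atoms. C5 and C7 each carry a methyl group, and both are bonded to the ring oxygen. C4 and C9 carry only hydrogen. On the other partner, C3 is the aldehyde carbon, with a hydrogen and a difluoromethyl group on it, and O6 is its carbonyl oxygen. The step drawn here, read from left to right, is a hetero-Diels-Alder reaction of a diene with a heterodienophile. Two bonds form: C5-C3 closes on one side and C7-O6 on the other. C3-O6 drops to a single bond, C5-C9 and C4-C7 each drop to a single bond, and C9-C4 rises to a double bond. At the saddle point the reacting atoms form a ring of six atoms, and this transition state is endo, with difluoromethyl as the reference group.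

The saddle point and the minima on both sides were optimised at B3LYP-D3(BJ)/def2-SVP, and every other level here is a single point on that set of structures. How high is the barrier? What does the step give or cost overall? And what does each other level make of the same structures?

Here the level is B3LYP-D3(BJ)/def2-SVP in the gas phase, energies are told in electronic energy and a barrier is measured from the separated molecules, save where something else is named. The starting value is a barrier that comes to 10.9 kcal/mol in electronic energy above the separated molecules at B3LYP-D3(BJ)/def2-SVP in the gas phase. For the whole step there is a reaction energy that comes to -4.0 kcal/mol in electronic energy between the separate, relaxed molecules of the two sides at B3LYP-D3(BJ)/def2-SVP in the gas phase.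

The same method on another basis set brings a barrier that comes to 10.3 kcal/mol in electronic energy above the separated molecules at B3LYP-D3(BJ)/6-31G(d)//B3LYP-D3(BJ)/def2-SVP in the gas phase. Beside that stands a reaction energy that comes to -5.2 kcal/mol in electronic energy between the separate, relaxed molecules of the two sides at B3LYP-D3(BJ)/6-31G(d)//B3LYP-D3(BJ)/def2-SVP in the gas phase. Set against B3LYP-D3(BJ)/def2-SVP, B3LYP-D3(BJ)/6-31G(d)//B3LYP-D3(BJ)/def2-SVP moves the barrier, counted from the separated molecules, by 0.6 kcal/mol: the two values count as about the same; both barriers are in electronic energy in the gas phase.

The same basis set with the dispersion label gone from the name brings a barrier that comes to 17.9 kcal/mol in electronic energy above the separated molecules at B3LYP/6-31G(d)//B3LYP-D3(BJ)/def2-SVP in the gas phase. The step as a whole carries a reaction energy that comes to 2.5 kcal/mol in electronic energy between the separate, relaxed molecules of the two sides at B3LYP/6-31G(d)//B3LYP-D3(BJ)/def2-SVP in the gas phase. Set against B3LYP-D3(BJ)/def2-SVP, B3LYP/6-31G(d)//B3LYP-D3(BJ)/def2-SVP raises the barrier, counted from the separated molecules, by 7.0 kcal/mol; both barriers are in electronic energy in the gas phase.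

A different method on that basis set brings a barrier that comes to 10.4 kcal/mol in electronic energy above the separated molecules at M06-2X/6-31G(d)//B3LYP-D3(BJ)/def2-SVP in the gas phase. Beside that stands a reaction energy that comes to -11.3 kcal/mol in electronic energy between the separate, relaxed molecules of the two sides at M06-2X/6-31G(d)//B3LYP-D3(BJ)/def2-SVP in the gas phase. Set against B3LYP-D3(BJ)/def2-SVP, M06-2X/6-31G(d)//B3LYP-D3(BJ)/def2-SVP moves the barrier, counted from the separated molecules, by 0.5 kcal/mol: the two values count as about the same; both barriers are in electronic energy in the gas phase.

That method on another basis set brings a barrier that comes to 12.3 kcal/mol in electronic energy above the separated molecules at M06-2X/6-311+G(d,p)//B3LYP-D3(BJ)/def2-SVP in the gas phase. The step as a whole carries a reaction energy that comes to -8.1 kcal/mol in electronic energy between the separate, relaxed molecules of the two sides at M06-2X/6-311+G(d,p)//B3LYP-D3(BJ)/def2-SVP in the gas phase. Set against B3LYP-D3(BJ)/def2-SVP, M06-2X/6-311+G(d,p)//B3LYP-D3(BJ)/def2-SVP raises the barrier, counted from the separated molecules, by 1.4 kcal/mol; both barriers are in electronic energy in the gas phase.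

The remaining level, a third method on a basis set of its own, brings a barrier that comes to 16.6 kcal/mol in electronic energy above the separated molecules at ωB97X-D/def2-TZVP//B3LYP-D3(BJ)/def2-SVP in the gas phase. Beside that stands a reaction energy that comes to -3.2 kcal/mol in electronic energy between the separate, relaxed molecules of the two sides at ωB97X-D/def2-TZVP//B3LYP-D3(BJ)/def2-SVP in the gas phase. Set against B3LYP-D3(BJ)/def2-SVP, ωB97X-D/def2-TZVP//B3LYP-D3(BJ)/def2-SVP raises the barrier, counted from the separated molecules, by 5.7 kcal/mol; both barriers are in electronic energy in the gas phase.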